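For the reaction `ClC=[C:1]=[O:7].CO[CH:4]=[C:3]=O>>CO[C@@H:4]1/[C:1](=C/Cl)[O:7][C:3]1=O`, which bonds have to be made and changed between the labelled atoms, and what barrier does the step have in two kinds of calculation? The step drawn here, read from left to right, is a [2+2] cycloaddition of two ketenes to a 4-alkylidene beta-lactone (the diketene type). Two bonds have to be made: C4-C1 forms and C3-O7 forms. The drawn structures show no bond lost entirely: C4-C3 drops to a single bond, and C1-O7 drops to a single bond. The partner that supplies C1 and O7 is chloroketene, `ClC=[C:1]=[O:7]`. Its C1 is the central carbon of the ketene unit, doubly bonded to O7 on one side and on the other to an unlabelled carbon that carries the chlorine atom and one hydrogen. The partner that supplies C3 and C4 is methoxyketene, `CO[CH:4]=[C:3]=O`. Its C3 is the central ketene carbon, doubly bonded to an unlabelled oxygen and to C4, and C4 carries the methoxy group and one hydrogen. The terminal carbon of methoxyketene thus bonds to the central carbon of chloroketene, and the central carbon of methoxyketene bonds to the oxygen of chloroketene. The product, `CO[C@H:4]1[C:3](=O)[O:7]/[C:1]1=C\Cl`, has a new four-membered ring of C4, C1, O7 and C3: three carbons and one oxygen. C3 now bears O7 and keeps its unlabelled carbonyl oxygen. C1 keeps its double bond to the chlorine-bearing carbon, now outside the ring, with the chlorine cis to O7 as drawn. C4 is now a stereocentre, bearing the methoxy group, its hydrogen, C1 and C3. Both barriers are electronic energies in the gas phase, counted from the separated molecules, on geometries from B3LYP-D3(BJ)/def2-SVP. 7.0 kcal/mol at B3LYP-D3(BJ)/def2-SVP, 9.5 kcal/mol at ωB97M-V/def2-TZVP: this step's barrier moves by +2.5 kcal/mol between the two. The class's own record, 266 steps computed alike: a median move of +2.4 kcal/mol, eight of ten from +0.7 kcal/mol to +3.4 kcal/mol: this step lies inside that span. Add the class's median to a barrier at B3LYP-D3(BJ)/def2-SVP: in eight of ten or more of these steps the sum lay within 1.7 kcal/mol of the barrier at ωB97M-V/def2-TZVP; on a next step of the class allow for as much. Tried on this step: 9.4 kcal/mol expected, 9.5 kcal/mol found at ωB97M-V/def2-TZVP: off by 0.1 kcal/mol, inside the allowance.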